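`COC(=O)c1ccc([C:5](=[O:7])/[CH:1]=[CH:6]\[O:8][C:2](C)=O)cc1>>COC(=O)c1ccc(/[C:5]([O:7][C:2](C)=O)=[CH:1]/[CH:6]=[O:8])cc1`

`C[C:2](=O)[O:8]/[CH:6]=[CH:1]\[C:5](c1ccccn1)=[O:7]>>C[C:2](=O)[O:7]/[C:5](c1ccccn1)=[CH:1]\[CH:6]=[O:8]`

Taken from left to right as drawn, each of the two reactions is a 1,5-shift of an acyl group between the two oxygens of an enol ester of a 1,3-dicarbonyl compound.

Both reactions share the same core: a chain of three carbons, C6, C1 and C5, with O8 on C6, O7 on C5 and one acetyl group whose carbonyl carbon is C2. On the left-hand side of the 4-(methoxycarbonyl)phenyl member and of the 2-pyridyl member alike, C2 is bound to O8, which makes O8 the enol ester oxygen, and O7 is a ketone oxygen on C5. On the right-hand side of each, C2 is bound to O7, which makes O7 the enol ester oxygen, and C6 with O8 is an aldehyde end. The new bond is O7-C2, and O8-C2 is lost. C5-C1 rises to a double bond, as does C6-O8. O7-C5 drops to a single bond, as does C1-C6.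

The one group that is changed is the ring on C5. The 4-(methoxycarbonyl)phenyl member has a benzene ring with the ester group para to the ring carbon bound to C5. The 2-pyridyl member has a pyridine ring with its nitrogen next to the ring carbon bound to C5. On both sides of each reaction, this ring stands directly on C5, an atom whose bonds change.

A difference of 1.0 kcal/mol or less is too close to call; above that, the lower reaction energy is the more negative or less positive one; the four numbers rest on the structures optimised in the gas phase; only the medium changes; the reaction energies stay electronic and at B3LYP-D3(BJ)/def2-SVP; both reaction energies are defined alike: the difference between the reactant and the product, each at its lowest located minimum, with the left-hand side subtracted.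

The 4-(methoxycarbonyl)phenyl member's reaction energy in the gas phase amounts to 1.1 kcal/mol, the 2-pyridyl member's to 2.0 kcal/mol; neither is named as the lower, since 0.9 kcal/mol is too close to call.

In a conductor-like polarizable continuum model of acetonitrile, 1.2 kcal/mol is computed as the reaction energy of the 4-(methoxycarbonyl)phenyl member, 2.4 kcal/mol as that of the 2-pyridyl member, so that the 4-(methoxycarbonyl)phenyl member lies 1.2 kcal/mol lower.

The 2-pyridyl member's reaction energy less the 4-(methoxycarbonyl)phenyl member's equals the energy of an exchange on paper, in which the 2-pyridyl member's reaction runs forwards and the 4-(methoxycarbonyl)phenyl member's backwards.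

Between the gas phase and the conductor-like model of acetonitrile the shifts in reaction energy are +0.1 kcal/mol for the 4-(methoxycarbonyl)phenyl member, +0.4 kcal/mol for the 2-pyridyl member; with its sign, the difference is +0.9 kcal/mol before and +1.2 kcal/mol after the change, 0.3 kcal/mol apart.

The count for this class covers 292 pairs built from 222 reactions: the median shift of a reaction energy is 0.2 kcal/mol in size, the median change of a difference 0.3 kcal/mol; eight in ten differences change by 0.9 kcal/mol or less; ranking is possible in the gas phase for 76 pairs: in the conductor-like model of acetonitrile the ranking comes out the same in 55, opposite in none, too close to call in 21; this pair is one of the pairs counted for the class.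

Looking ahead to the next pair of this class, no correction is applied: the difference in the gas phase is taken over in the conductor-like model of acetonitrile, and eight times out of ten that misses by 0.9 kcal/mol or less; of the 76 ranked pairs the ranking survives in 55; for a single reaction energy the median shift, 0.2 kcal/mol, is not above the 0.3 kcal/mol by which a difference changes; the 0.9 kcal/mol reflects how the differences scatter, not how accurate the continuum model is.

Carried over unchanged, this pair's difference would be off by 0.3 kcal/mol, within the 0.9 kcal/mol allowed; no ranking can be given in the gas phase; in the conductor-like model of acetonitrile the 4-(methoxycarbonyl)phenyl member is the lower.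

How often such an estimate holds was counted on some computed cases of the class; for further cases it may hold less often.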